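In `CC[CH:1]=[C:9]=O.COC=[C:6]=[O:8]>>CC[C@H:1]1[C:9](=O)[O:8]/[C:6]1=C/OC`, the bonds to be made are C1-C6 and C9-O8, while C1-C9 drops to a single bond and C6-O8 drops to a single bond. As drawn, from left to right, this step is a [2+2] cycloaddition of two ketenes to a 4-alkylidene beta-lactone (the diketene type). The ketene on the left, `CC[CH:1]=[C:9]=O`, is ethylketene. Its cumulated chain runs from C1 through C9 to a terminal oxygen; C1 carries an ethyl group and one hydrogen, and C9 is the central carbon, with two double bonds and no substituent. The ketene on the right, `COC=[C:6]=[O:8]`, is methoxyketene. Here C6 is the central carbon, O8 is the oxygen on it, and the unlabelled carbon at the other end of the chain carries a methoxy group and one hydrogen. The two molecules take different parts in the drawing: ethylketene reacts at its carbon-carbon double bond, C1-C9, and methoxyketene reacts at its carbon-oxygen double bond, C6-O8. The product has a new four-membered ring with the members C1, C9, O8 and C6. C1 now bears the ethyl group, its hydrogen, C9 and C6, and it is drawn as a stereocentre of one configuration. C9 is the lactone carbonyl carbon and holds its original oxygen by a double bond. C6 bears an exocyclic double bond to the carbon with the methoxy group, and the drawing fixes that double bond with the methoxy group trans to O8. Geometries from B3LYP-D3(BJ)/def2-SVP; on them electronic energies in the gas phase, barriers from the separated molecules. The barrier of this step: 16.2 kcal/mol at B3LYP/def2-SVP; 10.2 kcal/mol at B3LYP-D3(BJ)/def2-SVP; the move, -6.0 kcal/mol. Among the 266 steps of its class computed alike the median move is -6.1 kcal/mol; between -7.6 kcal/mol and -4.8 kcal/mol lie eight of ten: this step lies inside that span. Add the class's median to a barrier at B3LYP/def2-SVP: in eight of ten or more of these steps the sum lay within 1.5 kcal/mol of the barrier at B3LYP-D3(BJ)/def2-SVP; on a next step of the class allow for as much. This step's own sum, 10.1 kcal/mol, misses its barrier at B3LYP-D3(BJ)/def2-SVP by 0.1 kcal/mol: within the allowance.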